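In `C=C/C=C/[c:7]1o[cH:9][cH:1][cH:6]1.O=C[C:4](Cl)=[CH2:8]>>C=C/C=C/[C@:7]12O[C@H:9]([CH:1]=[CH:6]1)[C@@:4](Cl)(C=O)[CH2:8]2` I have to make two bonds, C7-C8 and C9-C4. I see no bond break in the drawing. C8-C4 drops to a single bond. C7-C6 and C1-C9 drop to single bonds as well, and C6-C1 rises to a double bond. C7 carries the open chain with its two double bonds. C4 carries the chlorine and the formyl group, and C8 is the methylene end. The ring oxygen ends up as a bridge between C7 and C9. As drawn, from left to right, this step is a Diels-Alder reaction. The saddle point is exo, and the reacting atoms form a ring of six atoms there.

How high is this step? And which number do I mean when I say its barrier? I fix my convention now: unless something else is named, barriers are counted from the separated molecules and given in electronic energy, in the gas phase, at ωB97M-V/def2-TZVP//B3LYP-D3(BJ)/def2-SVP. On that count the calculation gives a barrier of 18.6 kcal/mol at ωB97M-V/def2-TZVP//B3LYP-D3(BJ)/def2-SVP in the gas phase, in electronic energy, above the separated molecules.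

Now I walk through the kinds of energy, one at a time. Zero-point energy is the vibrational energy that a molecule keeps even in its lowest state. With it included, I have a barrier of 19.8 kcal/mol at ωB97M-V/def2-TZVP//B3LYP-D3(BJ)/def2-SVP in the gas phase, in electronic energy with zero-point energy, above the separated molecules. I check the same swap at the level of the geometry: at B3LYP-D3(BJ)/def2-SVP in the gas phase, electronic energy with zero-point energy in place of electronic energy raises the barrier, counted from the separated molecules, by 1.2 kcal/mol.

Enthalpy comes next, and I write down a barrier of 19.2 kcal/mol at ωB97M-V/def2-TZVP//B3LYP-D3(BJ)/def2-SVP in the gas phase, in enthalpy, above the separated molecules. The matching check is plain: at B3LYP-D3(BJ)/def2-SVP in the gas phase, enthalpy in place of electronic energy moves the barrier, counted from the separated molecules, by 0.6 kcal/mol: the two values count as about the same.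

Then free energy. I note a barrier of 33.1 kcal/mol at ωB97M-V/def2-TZVP//B3LYP-D3(BJ)/def2-SVP in the gas phase, in free energy (harmonic, 1 atm), above the separated molecules. The check reads across directly: at B3LYP-D3(BJ)/def2-SVP in the gas phase, free energy (harmonic, 1 atm) in place of electronic energy raises the barrier, counted from the separated molecules, by 14.5 kcal/mol.

I treat the low modes differently now, and I reach a barrier of 33.8 kcal/mol at ωB97M-V/def2-TZVP//B3LYP-D3(BJ)/def2-SVP in the gas phase, in free energy (low modes after Grimme, 1 atm), above the separated molecules. Once again I look at the geometry's level: at B3LYP-D3(BJ)/def2-SVP in the gas phase, free energy (low modes after Grimme, 1 atm) in place of electronic energy raises the barrier, counted from the separated molecules, by 15.2 kcal/mol.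

The standard state is my last switch. With harmonic modes I get a barrier of 31.2 kcal/mol at ωB97M-V/def2-TZVP//B3LYP-D3(BJ)/def2-SVP in the gas phase, in free energy (harmonic, 1 M), above the separated molecules. The check goes the same way: at B3LYP-D3(BJ)/def2-SVP in the gas phase, free energy (harmonic, 1 M) in place of electronic energy raises the barrier, counted from the separated molecules, by 12.6 kcal/mol. With the low modes treated as before, I arrive at a barrier of 31.9 kcal/mol at ωB97M-V/def2-TZVP//B3LYP-D3(BJ)/def2-SVP in the gas phase, in free energy (low modes after Grimme, 1 M), above the separated molecules. And the last check of this kind: at B3LYP-D3(BJ)/def2-SVP in the gas phase, free energy (low modes after Grimme, 1 M) in place of electronic energy raises the barrier, counted from the separated molecules, by 13.3 kcal/mol.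

Now I hold the geometries still and swap the level. Side by side, one set of structures, the saddle point and the minima on both sides as optimised at B3LYP-D3(BJ)/def2-SVP, gives a barrier in electronic energy above the separated molecules in the gas phase of 17.0 kcal/mol at B3LYP-D3(BJ)/def2-SVP, 20.4 kcal/mol at B3LYP-D3(BJ)/def2-TZVP, 16.6 kcal/mol at M06-2X/6-31G(d), 19.9 kcal/mol at M06-2X/def2-TZVP and 18.6 kcal/mol at ωB97M-V/def2-TZVP. I take each change against the level of the geometry. One at a time, going from B3LYP-D3(BJ)/def2-SVP to B3LYP-D3(BJ)/def2-TZVP//B3LYP-D3(BJ)/def2-SVP, in electronic energy in the gas phase, raises the barrier, counted from the separated molecules, by 3.4 kcal/mol. Next, going from B3LYP-D3(BJ)/def2-SVP to M06-2X/6-31G(d)//B3LYP-D3(BJ)/def2-SVP, in electronic energy in the gas phase, moves the barrier, counted from the separated molecules, by 0.4 kcal/mol: the two values count as about the same. And then, going from B3LYP-D3(BJ)/def2-SVP to M06-2X/def2-TZVP//B3LYP-D3(BJ)/def2-SVP, in electronic energy in the gas phase, raises the barrier, counted from the separated molecules, by 2.9 kcal/mol.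

Where does the step lead? The step has a 4.9 kcal/mol reaction energy at B3LYP-D3(BJ)/def2-SVP in the gas phase, in electronic energy, between the minima at the two ends of the path. It also has a -4.3 kcal/mol reaction energy at ωB97M-V/def2-TZVP//B3LYP-D3(BJ)/def2-SVP in the gas phase, in electronic energy, between the minima at the two ends of the path.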